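What comes to mind first on seeing `[CH:3]#[C:2]c1cc(c(Oc2ccnc(n2)Nc2ccc(cc2)C#N)c(c1)C)C.C1CC(CCC1)[N:5]=[N+:9]=[N-:4]>>c1cc(ccc1C#N)Nc1nccc(n1)Oc1c(C)cc(cc1C)-[c:2]1[cH:3][n:4][n:9][n:5]1C1CCCCC1`? The forecaster thought that both new bonds should form in a single step. The forecaster saw the drawings, the changing bonds, the method and the questions, but no number.

What do the structures themselves say? The substrate carries the triple bond between C2 and C3: C2 bears the aryl ring and C3 bears one hydrogen. The cyclohexyl azide has its ring on N5, with N9 in the middle and N4 at the terminus. The new bonds are C3-N4 and C2-N5, and in the product they close a triazole ring.

How high should the climb be? The forecaster reasoned that the alkyne was not strongly activated. It argued that azide and alkyne should both have to bend away from linearity. It expected the stabilisation of the triazole to develop only beyond the transition state. The forecaster also expected the cyclohexyl group on N5 to press against the aryl ring and to add to the barrier.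

What of the distances? The forecaster reasoned that the larger orbital contribution at N5 should pull C2-N5 tighter. It expected the cyclohexyl and aryl groups to keep N5 back from C2, and it expected the open terminal carbon C3 to approach N4 easily. The forecaster concluded that these effects would nearly cancel and that C2-N5 should be slightly longer than C3-N4.

What would test all this? The barrier and the two distances at the saddle point would.

In kind, the step is a cycloaddition of an azide to a terminal alkyne that gives the 1,5-triazole. Energies and coordinates were produced by the neural network potential OrbMol v2. The potential stands in for ωB97M-V/def2-TZVPD. A small network taught on like steps at the potential's target DFT level corrected geometries and energies alike. Counting starts at the complex of both partners, with gas-phase electronic energy.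

How high is the climb? The step faces a 24.9 kcal/mol barrier; the blind guess of 23.0 kcal/mol for the barrier ended up 1.9 kcal/mol too low. What lies beyond it? Next comes a -65.1 kcal/mol reaction energy from start to end of the path. The start is one located arrangement of the partners, in one conformer, which need not be the lowest.

GFN2-xTB provided the Wiberg bond orders and the charges. How far have the bonds changed at the saddle point? The new bonds show a C3-N4 bond order of 0.33 at the transition state and a C2-N5 bond order of 0.23. The alkyne carbons show a C3-C2 bond order of 2.51. The azide nitrogens show an N5-N9 bond order of 1.49 and an N9-N4 bond order of 2.03.

Which partner gives up charge? The substrate has given up electron density at the transition state, and the cyclohexyl azide has taken up electron density at the transition state.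

What are the new distances to be measured against? The two new bonds show C3-N4 of length 1.35 Å at the path's end and a C2-N5 distance of 1.36 Å at the path's product end. That leaves the saddle point itself. On the terminal side, the optimised structure has C3-N4 of length 2.06 Å in the transition state; the forecast of 2.12 Å for C3-N4 lay 0.06 Å too long. At the nitrogen bearing the cyclohexyl group, the geometry has C2-N5 measuring 2.19 Å at the saddle point, and the forecast of 2.17 Å for C2-N5 proved 0.02 Å too short.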